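Two bonds have to break in `COC(=O)[C:4]1=[CH:9][C@H:6]2[C@@H](SC)C[C@@H:1]1[O:3][C:7]2=O>>COC(=O)[C:4]1=[CH:1]C[C@H](SC)[CH:6]=[CH:9]1.O=[C:7]=[O:3]`: C6-C7 and C1-O3. As drawn, from left to right, this step is a retro-Diels-Alder loss of carbon dioxide from the bicyclic adduct of a 2-pyrone and an alkene. The reactant is a bicycle with C1 and C6 as its bridgeheads, each bearing one hydrogen, and three bridges of two atoms each link them. The first bridge is the alkene unit of C4 and C9: C4 is attached to C1 and carries the methyl ester group, while C9 is attached to C6 and bears one hydrogen. The second bridge is the lactone unit, with O3 on C1 and the carbonyl carbon C7 on C6; C7 also bears a carbonyl oxygen. The third bridge is saturated, a methylene group on C1 and a ring carbon on C6 that carries the methylthio group. The carbon bridges and the two bridgeheads make up a six-membered carbocycle, and O3 and C7 span it. Breaking C6-C7 and C1-O3 releases O3 and C7 with the carbonyl oxygen as carbon dioxide, in which O3-C7 rises to a double bond. In the ring, C4-C1 rises to a double bond, C6-C9 rises to a double bond, and C9-C4 drops to a single bond. The new ring is a cyclohexadiene, and C1 and C6 are now alkene carbons. One level throughout, B3LYP-D3(BJ)/def2-SVP, gas phase, geometries and harmonic frequencies included; in this class one molecule passes through the saddle point; each barrier is taken from the reactant at its lowest located minimum. Vibrations keep half a quantum each even at absolute zero: the zero-point energy; its change on the way to the saddle point goes into the barrier. This step's barrier is 30.8 kcal/mol in electronic energy and 28.3 kcal/mol with zero-point energy: a correction of -2.5 kcal/mol. Counted over 413 of the class's steps, the correction has a median of -2.6 kcal/mol; the middle four fifths reach from -2.7 kcal/mol to -2.4 kcal/mol; the step told here lies inside that range. On a further step of the class take 2.6 kcal/mol off the electronic barrier and keep a margin of 0.2 kcal/mol: that held in at least four of five counted steps. For this step the median correction gives 28.2 kcal/mol, the computed barrier 28.3 kcal/mol: a gap of 0.1 kcal/mol, inside the margin. On the same geometries the more reliable ωB97M-V/def2-TZVP gives this step an electronic barrier of 37.9 kcal/mol.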